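Study notes on this step: `C1CC1[C:9]#[CH:6].C[BH:3]C>>C[B:3](C)[C:9](C1CC1)=[CH2:6]`. C9 carries the cyclopropyl group and C6 carries one hydrogen at the end of the alkyne, while B3 carries two methyl groups and H3. The step drawn here, read from left to right, is a hydroboration of an alkyne by a free monomeric borane, boron and hydrogen adding to one side over four centres. On the left stand two molecules, cyclopropylacetylene `[CH:6]#[C:9]C1CC1` and dimethylborane `C[BH:3]C`. On the right stands one molecule, the alkene `[CH2:6]=[C:9]([B:3](C)C)C1CC1`, with boron on one of its double-bond carbons. New on the product side are C9-B3 and C6-H3. Gone is B3-H3: H3 passes from B3 to C6. C9-C6 is drawn as a triple bond on the left and a double bond on the right. C9 ends up bonded to the cyclopropyl group, B3 and C6, with no hydrogen on it. C6 is a methylene end, with the former H3 beside the hydrogen it already had. B3 has three carbon neighbours, the two methyl carbons and C9, and no hydrogen. The energies are electronic, in the gas phase; the geometries come from B3LYP-D3(BJ)/def2-SVP and stay the same at both levels; reaction energies are differences between the separate, relaxed molecules of the two sides. From B3LYP-D3(BJ)/def2-SVP to ωB97M-V/def2-TZVP this step's reaction energy goes from -50.9 kcal/mol to -48.0 kcal/mol: a shift of +2.9 kcal/mol. Among the 104 steps counted for this class, the median shift is +3.6 kcal/mol and eight of ten fall between +2.8 kcal/mol and +4.4 kcal/mol; among those counted, this step lies inside that span. On a further step of the class, the class's rule gives its reaction energy at ωB97M-V/def2-TZVP as the one at B3LYP-D3(BJ)/def2-SVP plus 3.6 kcal/mol, with a margin of 0.8 kcal/mol, as far as that span reaches from the median; it is the shift's spread that the margin measures: how near either level comes to the true value is another matter. This step by the rule: -50.9 kcal/mol plus 3.6 kcal/mol comes to -47.3 kcal/mol; the calculation at ωB97M-V/def2-TZVP has -48.0 kcal/mol, a gap of 0.7 kcal/mol, inside the margin.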